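`CC(=O)[C:6](C)=[N+:1]=[N-:5].C[C:7](C)=[N:9]CC#N`

Five atoms make up the ring in which the bonds change: C6, N1 and N5 of the diazo compound, and C7 and N9 of the imine. The reaction as drawn is `CC(=O)[C:6](C)=[N+:1]=[N-:5].C[C:7](C)=[N:9]CC#N>>CC(=O)[C@@:6]1(C)[N:1]=[N:5][N:9](CC#N)[C:7]1(C)C`. As drawn, from left to right, this step is a 1,3-dipolar cycloaddition of a diazo compound to an imine.

In the diazo compound, C6 carries a methyl group and an acetyl group and is joined by a double bond to N1, which bears the positive formal charge, while the terminal atom N5 bears the negative formal charge. In the imine, C7 carries two methyl groups and is joined by a double bond to N9, and N9 carries a cyanomethyl group. Two bonds form: C6-C7 joins the two carbon atoms, and N5-N9 joins the terminal nitrogen of the diazo unit to the imine nitrogen. C6-N1 drops to a single bond. C7-N9 drops to a single bond. The ring as drawn on the right holds three nitrogen atoms in a row, N1, N5 and N9, and closes through C6 and C7. The carbonyl group on C6 is s-trans in the transition state, with its oxygen on the side of its bond to C6 away from the double bond C6-N1.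

Unless something else is named, barriers are counted from the complex of the two partners and given in electronic energy, in the gas phase, at B3LYP-D3(BJ)/def2-SVP. The bond orders are of Wiberg's kind, in the IAO basis and the charges are IAO charges. The atoms to watch along the path are C6 and C7 on one side of the ring and N5 and N9 on the other. In the calculation, at 3% of the stretch of the path in which the bonds change, the electronic energy at B3LYP-D3(BJ)/def2-SVP in the gas phase is 18.3 kcal/mol above the complex of the two partners, with C6-C7 at 2.65 Å (bond order 0.07), N5-N9 at 2.48 Å (0.05).

How high is the barrier that the two partners have to cross? The calculation gives a barrier that comes to 33.6 kcal/mol above the complex of the two partners, in electronic energy at B3LYP-D3(BJ)/def2-SVP in the gas phase. Beside it stands a barrier that comes to 34.7 kcal/mol above the complex of the two partners, in electronic energy at ωB97M-V/def2-TZVP//B3LYP-D3(BJ)/def2-SVP in the gas phase. Where does the transition state lie on the path? The transition state lies at 47% of the stretch of the path in which the bonds change. How far have the two forming bonds come at the transition state? Early or late is judged here by the bond orders: on average the two forming bonds have come 42% of their way at the transition state (early under 40%, late over 60%), which makes it central; the place on the way, in per cent of the stretch, is a second measure. The path has a single stage.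

Then C6-C7 and N5-N9 are the bonds to read once more: at 96% of the stretch of the path in which the bonds change, the electronic energy at B3LYP-D3(BJ)/def2-SVP in the gas phase is 6.9 kcal/mol above the complex of the two partners, with C6-C7 at 1.64 Å (bond order 0.91), N5-N9 at 1.48 Å (1.00). From the point at 96% of that stretch the energy has 8.3 kcal/mol yet to fall to the minimum at the product end of the path. The step has a -1.4 kcal/mol reaction energy between the minima at the two ends of the path, in electronic energy at B3LYP-D3(BJ)/def2-SVP in the gas phase.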